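`O=[N+]([O-])c1cccc([N:4]=[N+:7]=[N-:2])c1.C[C:6]#[C:9]Br`

As drawn, a benzene ring sits on N4, a methyl group on C6 and a bromine atom on C9: `O=[N+]([O-])c1cccc([N:4]=[N+:7]=[N-:2])c1.C[C:6]#[C:9]Br>>C[c:6]1[n:4](-c2cccc([N+](=O)[O-])c2)[n:7][n:2][c:9]1Br`. As drawn, from left to right, this step is a 1,3-dipolar cycloaddition of an azide to an alkyne.

What is the azide partner? It is a chain of three nitrogens, N4, N7 and N2, joined to the benzene ring through N4. N4 carries no formal charge, N7 carries a positive one and N2 a negative one. N2 is the open end of the chain and bears no other group. The benzene ring also carries a nitro group, meta to the azide, and the ring carbons on either side of the one bonded to N4 bear only hydrogen.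

What is the alkyne partner? It is a short chain: a methyl group, then C6, then C9, then bromine. C6-C9 is the triple bond, and neither of its carbons bears hydrogen.

Which atoms join? Two bonds form, N4-C6 and N2-C9. So the nitrogen that bears the benzene ring joins the carbon that bears the methyl group, and the open end of the nitrogen chain joins the carbon that bears bromine. No bond breaks as drawn.

What becomes of the multiple bonds? C6-C9 is drawn triple in the alkyne and N7-N2 is drawn double in the azide, and in the product both are bonds of the new ring.

What is new in the product? It has a five-membered ring of three nitrogens and two carbons. N4 now bears the benzene ring, C6 the methyl group and C9 the bromine, while N7 and N2 bear no substituent. The formal charges of the azide chain are gone, and only the nitro group keeps its own pair.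

In this class two molecules meet at the saddle point; level, geometries and harmonic frequencies: B3LYP-D3(BJ)/def2-SVP; ideal gases, 298.15 K, 1 atm each; barriers count from the separated molecules. The Gibbs free energy of activation is the electronic barrier plus the changes in zero-point energy and thermal enthalpy, plus the entropy term, which is minus the temperature times the change in entropy. 15.5 kcal/mol in electronic energy, 27.3 kcal/mol in free energy: a correction of +11.8 kcal/mol. By itself the entropy term is +11.5 kcal/mol: two molecules that moved freely are one unit at the saddle point, and that motion is now vibration. Over 132 counted reactions of the class: a median of +12.4 kcal/mol, +11.5 kcal/mol to +14.1 kcal/mol for four in five; here it lies inside that range. Adding 12.4 kcal/mol to the electronic barrier of each of these reactions gave the one in free energy to within 1.7 kcal/mol in at least four cases in five: the margin to keep. Here: 15.5 kcal/mol plus 12.4 kcal/mol makes 27.9 kcal/mol, against 27.3 kcal/mol computed: 0.6 kcal/mol apart, inside the margin.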